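The starting material is `C1CC1S[C:2]([O:9][CH2:3][CH:4]=[CH2:1])=[S:6]`, and its central carbon, C2, carries three neighbours: a sulfur bearing a cyclopropyl group, the doubly bonded sulfur S6, and the oxygen O9, which bears the allyl chain. The product is `C1CC1S[C:2](=[O:9])[S:6][CH2:1][CH:4]=[CH2:3]`. As drawn, from left to right, this step is a [3,3] rearrangement of an O-allylic thiono compound to the S-allylic thiolo compound, drawn as one step. On the starting side, O9 is bonded to C3, a methylene carbon. C3 is joined to C4, which bears one hydrogen and is double-bonded to the terminal methylene carbon C1. Neither C3 nor C1 carries any group beyond its two hydrogens and its chain bond, apart from the bond that C3 has to O9. On the product side, S6-C1 is the new single bond, and O9-C3 is gone. C2-O9 rises to a double bond, and S6-C2 drops to a single bond. In the chain, C3-C4 rises to a double bond, and C4-C1 drops to a single bond. C3 is now the terminal methylene carbon, and C1 is the methylene carbon attached to S6. The central carbon of the product carries the carbonyl oxygen O9 and two sulfurs, one bearing the cyclopropyl group and the other the allyl chain. Each reaction energy is taken between the reactant and the product, each at its lowest located minimum; the comparison is of electronic energies in the gas phase; one set of geometries, optimised at B3LYP-D3(BJ)/def2-SVP, serves both levels. At M06-2X/def2-TZVP this step's reaction energy is -13.0 kcal/mol; at ωB97M-V/def2-TZVP it is -14.4 kcal/mol: a shift of -1.4 kcal/mol. Among the 344 steps counted for this class, shifts run from -1.8 kcal/mol to -1.1 kcal/mol in eight cases of ten, with a median of -1.4 kcal/mol; this step is among those counted and lies inside that span. With a further step of this class in hand, its reaction energy at M06-2X/def2-TZVP less 1.4 kcal/mol stands for the one at ωB97M-V/def2-TZVP, give or take 0.4 kcal/mol, that span's farthest reach from its median; such a margin covers the move from one level to the other and says nothing of the error left at the second. Worked on this step, -13.0 kcal/mol less 1.4 kcal/mol makes -14.4 kcal/mol: the value at ωB97M-V/def2-TZVP, to the tenth.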